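Start with the groups on the reacting atoms, as drawn in `COc1ccc(/[CH:5]=[CH:8]/[CH2:1][O:6][C:2](C(F)(F)F)=[NH:7])cc1>>COc1ccc([C@H:5]([CH:8]=[CH2:1])[NH:7][C:2](C(F)(F)F)=[O:6])cc1`. As drawn, from left to right, this step is a [3,3]-sigmatropic rearrangement of an allylic imidate to an amide (the Overman type). In the reactant, C5 is an alkene carbon bearing one hydrogen and a benzene ring, and that ring has a methoxy group para to the link with C5. C8, the other alkene carbon, bears one hydrogen and the methylene carbon C1, and the benzene ring and C1 are drawn trans across the alkene. C1 carries two hydrogens and O6. O6 links C1 to C2, the imidate carbon. C2 bears a trifluoromethyl group and is doubly bonded to N7, which carries one hydrogen. The reacting atoms run in an open chain from N7 through C2, O6, C1 and C8 to C5, and the two ends of that chain are unbonded in the reactant. The trifluoromethyl group stays on C2 and the methoxyphenyl group stays on C5. N7-C5 forms and O6-C1 breaks. Four other bonds change order: C2-O6 rises to a double bond, C1-C8 rises to a double bond, N7-C2 drops to a single bond, and C8-C5 drops to a single bond. At the saddle point the reacting atoms form a ring of six atoms, a chair. The product is an amide: C2 now bears O6 as a carbonyl oxygen, and N7 keeps its hydrogen. C5 is now a stereocentre bearing the methoxyphenyl group, its hydrogen, N7 and a vinyl group made of C8 and the methylene end C1. Electronic energies in the gas phase, barriers from the reactant at its lowest located minimum; both levels on geometries from B3LYP-D3(BJ)/def2-SVP. From B3LYP-D3(BJ)/def2-SVP to B3LYP-D3(BJ)/def2-TZVP this step's barrier goes from 29.3 kcal/mol to 27.7 kcal/mol: by -1.6 kcal/mol. That move has a median of -1.3 kcal/mol in its class (85 steps computed alike) and runs from -2.3 kcal/mol to -0.1 kcal/mol in eight of ten: this step lies inside that span. The barrier at B3LYP-D3(BJ)/def2-SVP with the class's median added came within 1.2 kcal/mol of the barrier at B3LYP-D3(BJ)/def2-TZVP in eight of ten or more of these steps: allow for as much on a next step of the class. Tried on this step: 28.0 kcal/mol expected, 27.7 kcal/mol found at B3LYP-D3(BJ)/def2-TZVP: off by 0.3 kcal/mol, inside the allowance. On the same geometries the more reliable ωB97M-V/def2-TZVP gives this step a barrier of 35.0 kcal/mol.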